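`CC/[C:7](C)=[N+:5](/[NH-:6])[C:2](C)=O`

Two bonds change as drawn: N6-C2 forms and C2-N5 breaks. The whole step is `CC/[C:7](C)=[N+:5](/[NH-:6])[C:2](C)=O>>CC/[C:7](C)=[N:5]/[NH:6][C:2](C)=O`.

What sits on these atoms? In the reactant `CC/[C:7](C)=[N+:5](/[NH-:6])[C:2](C)=O`, N5 carries a formal positive charge and has three neighbours: the carbon C7 by a double bond, the nitrogen N6, and the acetyl carbon C2. N6 bears one hydrogen and a formal negative charge. C2 holds a methyl group and the carbonyl oxygen. C7 holds a methyl and an ethyl group.

What does the product look like? In `CC/[C:7](C)=[N:5]/[NH:6][C:2](C)=O` the acetyl group stands on N6, N5 keeps only C7 and N6 as neighbours, and both formal charges are gone. The acetyl carbon has changed from one nitrogen to the adjacent one, so N5, N6 and C2 are the three reacting atoms, and at the saddle point they form a ring of three atoms.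

How far is the acetyl carbon from each nitrogen in that ring? The calculation gives a geometry in which N6-C2 at the transition state, 1.78 Å, is longer than C2-N5, 1.61 Å.

How much bonding do these distances carry? For what comes next, bond orders are Wiberg bond orders in the IAO basis and charges are IAO charges, at B3LYP-D3(BJ)/def2-SVP on the data set's geometries. The calculation gives N6-C2 with a bond order of 0.50 at the transition state and C2-N5 with a bond order of 0.62. On how far each has come: N6-C2 stands at 47% of its change in bond order, and C2-N5 stands at 29% of its change in bond order.

Which side does the saddle point look like? By the calculation, on average the two forming and breaking bonds stand at 38% of their change in bond order, and the saddle point is early.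

Do the formal charges drawn on the two nitrogens show at the saddle point? The calculation puts -0.44 e on N6 at the transition state, 0.01 e on N5 and 0.45 e on C2.

What happens to the double bond next to the ring? It is drawn double on both sides, and the calculation finds C7-N5 with a bond order of 1.67.

Now the energies, and a word on how they are given: barriers are counted from the reactant as the data set optimised it on its own; unless something else is named they are given in electronic energy, in the gas phase, at B3LYP-D3/TZVP. The RGD1 data set reports no path followed from this saddle point at a DFT level; it assigned the saddle point to this reaction with a trained classifier; the energies, at B3LYP-D3/TZVP, are the set's own, and the bond orders and charges are ours, at B3LYP-D3(BJ)/def2-SVP on the set's geometries.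

How high is the climb to the three-membered ring? The calculation gives a barrier in electronic energy at B3LYP-D3/TZVP in the gas phase (above the reactant as the data set optimised it on its own) that comes to 18.7 kcal/mol.

How do the charged reactant and the neutral product compare? The calculation gives a reaction energy in electronic energy at B3LYP-D3/TZVP in the gas phase (between the molecules of the two sides, each as the data set optimised it on its own) that comes to -38.2 kcal/mol.

And what does the way back cost? For the back reaction the calculation gives a reverse barrier in electronic energy at B3LYP-D3/TZVP in the gas phase (above the product as the data set optimised it on its own) that comes to 56.9 kcal/mol.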